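Start with what both reactions share: the skeleton and the bonds that break. Here is the hydrogen member, with its reacting atoms numbered: `C[C@@:8]12CC[C@@H:9]([N:5]=[N:3]1)[N:7]=[N:6]2>>C[C:8]1=[N:3][N:5]=[CH:9]CC1.[N:7]#[N:6]`. C8 carries a methyl group and C9 a hydrogen. Three bridges join these two carbons: N3 with N5, N6 with N7, and a third bridge of two carbons. What happens to this skeleton? C8-N6 and N7-C9 break, and N6 with N7 departs as dinitrogen, `N#N`. C8-N3 and C9-N5 each rise to a double bond, N6-N7 rises to a triple bond, and N5-N3 drops to a single bond. Both reactions end in a ring of six atoms plus dinitrogen.

So what is changed? Look at the second reactant: `C[C@:8]12C[C@@H]([N+](=O)[O-])[C@H:9]([N:5]=[N:3]1)[N:7]=[N:6]2`. The nitro group stands on the bridge carbon bonded to C9. That carbon has no bond that breaks, but its neighbour C9 does. A methylene carbon lies between it and C8.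

What does this one group do to the barrier? For the energies, the level is ωB97M-V/def2-TZVP//B3LYP-D3(BJ)/def2-SVP in the gas phase and the energies are given in electronic energy, unless something else is named; a barrier is counted from the reactant at its lowest located minimum. Going from the hydrogen member to the nitro member lowers the barrier in electronic energy above the reactant at its lowest located minimum at ωB97M-V/def2-TZVP//B3LYP-D3(BJ)/def2-SVP in the gas phase by 1.5 kcal/mol, from 12.9 kcal/mol to 11.4 kcal/mol.

Now you go to the transition states, and you need one more convention: by bond order is meant the Wiberg bond order in the IAO basis, by charge the IAO charge, at B3LYP-D3(BJ)/def2-SVP. Has N7-C9, on the carbon next to the nitro group, come further than C8-N6? C8-N6 and N7-C9 are about equally far along at the transition state of the nitro member. And in the other reaction, with hydrogen in that place? Here too the answer comes from the optimised structure: at the transition state of the hydrogen member, C8-N6 and N7-C9 are about equally far along.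

Where does the saddle point stand between reactant and products? The transition state is central in both members. What about the progress of the breaking bonds, the charges on the four atoms that lose a bond, and the evenness of the change? The two members are about the same in the mean share of their change in bond order that the two breaking bonds have made, the charge on C8, the charge on N6, the charge on N7, the charge on C9 and the synchronicity, all at the transition state.

Where does the step end? In the calculation, the reaction energy in electronic energy between the separate, relaxed molecules of the two sides at ωB97M-V/def2-TZVP//B3LYP-D3(BJ)/def2-SVP in the gas phase for the nitro member, -37.0 kcal/mol, is lower than that for the hydrogen member, -35.4 kcal/mol. Finally, put this second pair of barriers beside the first: the barrier in electronic energy above the reactant at its lowest located minimum at B3LYP-D3(BJ)/def2-SVP in the gas phase for the nitro member, 8.3 kcal/mol, is lower than that for the hydrogen member, 9.8 kcal/mol.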